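`O=C(O)/[CH:6]=[CH:2]/CCCCCc1cccc2cncn12.o1[cH:1][cH:3][cH:9][cH:7]1`

What barrier, and what lengths of C2-C1 and C6-C7 in the transition state, belong to this step: `O=C(O)/[CH:6]=[CH:2]/CCCCCc1cccc2cncn12.o1[cH:1][cH:3][cH:9][cH:7]1>>O=C(O)[C@H:6]1[C@H:2](CCCCCc2cccc3cncn23)[C@H:1]2O[C@@H:7]1[CH:9]=[CH:3]2`?

On seeing the structures the forecaster thought of the furan as a poor diene. The forecaster reasoned that the step would sacrifice the stabilisation of the furan ring and that this would raise the barrier. The forecaster had the drawings, the changing bonds, the method and the questions, but no number. The acid group should lower the acceptor orbital of the alkene and should help moderately. The alkyl chain on C2 should partly cancel that help, since it would donate electron density. The forecaster judged that the fused ring system at the far end of the chain would leave the bond changes alone. The forecaster expected the two forming bonds to differ in length. It reasoned that C2 would be the electrophilic end of the alkene. C2 should therefore bond ahead of C6, and C6 should hold developing charge next to the carbonyl. C2-C1 would then be the shorter bond and C6-C7 the longer one. The forecaster reasoned that the chain on C2 would hinder that end and reduce the gap between the two lengths.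

As drawn, the step is a Diels-Alder reaction.

C6 bears the carboxylic acid group, and C2 bears the chain of five methylene groups that ends in the fused ring system. C1 and C7 are the furan carbons next to its oxygen, and in the product that oxygen bridges them. Two bonds form, C2-C1 and C6-C7. In the product C6-C2 becomes a single bond and C3-C9 turns into a double bond.

The source of energies and coordinates is the neural network potential OrbMol v2. The potential approximates ωB97M-V with def2-TZVPD. Geometries and energies both include a correction from a small network taught on like steps at the potential's target DFT level.

Counting starts at the separate molecules, with gas-phase electronic energy.

For the height of this step the computation yields a barrier of 20.1 kcal/mol. The blind guess of 20.5 kcal/mol for the barrier proved 0.4 kcal/mol too high. The two sides of the step differ by a -10.3 kcal/mol reaction energy, between the separated, relaxed molecules of both sides. The barrier comes from one starting conformer.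

Now the structure of the saddle point. GFN2-xTB provided the Wiberg bond orders and the charges. For the two new bonds the saddle point shows a C2-C1 bond order of 0.46 at the transition state and a C6-C7 bond order of 0.30. The alkene carbons of the substrate are joined by a C6-C2 bond order of 1.39. Around the furan carbons the same structure has a C1-C3 bond order of 1.27, a C3-C9 bond order of 1.56 and a C9-C7 bond order of 1.33.

For scale, the product structure has C2-C1 at 1.56 Å in the path's last minimum and C6-C7 at 1.56 Å at the product end of the path. The optimised saddle point shows a C2-C1 length of 1.99 Å. The guess of 2.13 Å for C2-C1 proved 0.14 Å too long. The second new bond appears in the same structure as C6-C7 at 2.23 Å at the saddle. The forecast of 2.29 Å for C6-C7 was 0.06 Å too long. The carbonyl group on the alkene lies away from the diene (exo), and the other approach is not told here.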